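In `C[C:3]#[N+:4][CH-:5]/[C:1](C)=[C:10](/c1ccncc1)[CH3:6]>>C/[CH:3]=[N:4]/[CH:5]=[C:1](/C)[C:10](c1ccncc1)=[CH2:6]`, the bond H6-C3 has to be made and the bond H6-C6 has to be broken. The step drawn here, read from left to right, is a [1,6] shift of hydrogen from a methyl group, cis to the dipole on the far carbon of the vinyl group, to the nitrile carbon of a C-vinyl nitrile ylide, giving a 2-azatriene. In the ylide, C3 carries a methyl group and a triple bond to N4, which bears the formal positive charge. N4 is joined to C5, a carbon with one hydrogen and the formal negative charge. C5 is attached to C1, which carries a second methyl group and a double bond to C10. C10 bears a pyridine ring, joined through the carbon opposite the ring nitrogen, and the methyl carbon C6 that holds H6. H6 passes from C6 to C3, and C3 becomes a carbon with a methyl group, one hydrogen and a double bond to N4. C6-C10 rises to a double bond, and C6 ends as a methylene end. C10-C1 drops to a single bond. C1-C5 rises to a double bond. The product carries no formal charges. Barriers are heights above the reactant at its lowest located minimum; every structure stays as optimised in the gas phase; a solvent model changes the energy alone; the level is B3LYP-D3(BJ)/def2-SVP throughout, and the kind of energy is electronic. The barrier of this step is 11.7 kcal/mol in the gas phase, 12.2 kcal/mol in a conductor-like polarizable continuum model of toluene: a change of +0.5 kcal/mol. Among the steps counted for the class, 166 in all, a median shift of +0.6 kcal/mol is found, and a span of +0.4 kcal/mol to +0.8 kcal/mol for eight of ten; this step, itself not counted, lies within that span. Turning to a further step of this class, the barrier in the conductor-like model of toluene is estimated as the one in the gas phase plus 0.6 kcal/mol, the margin being 0.2 kcal/mol (so far does the span reach from its median); what the margin covers is the shift's spread among the counted steps, not a model's error. This step's barrier by the rule is 11.7 kcal/mol plus 0.6 kcal/mol, which is 12.3 kcal/mol, and the calculation in the conductor-like model of toluene has 12.2 kcal/mol, so that 0.1 kcal/mol lies between the two, inside the margin; had nothing been added, 0.5 kcal/mol would lie between the two.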